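`C/[N:8]=[CH:9]/[CH:4]=[CH:6]\[O:1][C:5](=O)c1cccc([N+](=O)[O-])c1>>C[N:8](/[CH:9]=[CH:4]\[CH:6]=[O:1])[C:5](=O)c1cccc([N+](=O)[O-])c1`

`C[Si](C)(C)C[C:5](=O)[O:1]/[CH:6]=[CH:4]\[CH:9]=[N:8]\C>>C[Si](C)(C)C[C:5](=O)[N:8](C)/[CH:9]=[CH:4]\[CH:6]=[O:1]`

One class holds both reactions shown: taken from left to right as drawn, either one is a 1,5-shift of an acyl group from oxygen to nitrogen.

Swap one group on C5 and the 3-nitrophenyl member becomes the (trimethylsilyl)methyl member. On the left-hand side of each reaction stands an open chain with an imine at one end and an ester at the other: N8 carries a methyl group and is double-bonded to C9, C9 is joined to C4, C4 is double-bonded to C6, and C6 is tied through O1 to the acyl carbon C5. On the right-hand side stands an open-chain amide that ends in an aldehyde: C5 is now bonded to N8, and O1 is the aldehyde oxygen on C6.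

Both members differ between their two sides in the same bonds. The right-hand side has the new bond N8-C5, and O1-C5 is lost. N8-C9 drops to a single bond, C9-C4 rises to a double bond, C4-C6 drops to a single bond and C6-O1 rises to a double bond.

The changed group stands directly on C5, an atom whose bonds change. That is its place on the left-hand side, where C5 is bonded to O1, and on the right-hand side, where C5 is bonded to N8. In the 3-nitrophenyl member a ring carbon is bonded to C5, and the nitro group sits further off on that ring. In the (trimethylsilyl)methyl member a methylene carbon is bonded to C5, and the silicon with its three methyl groups sits further off, on that methylene carbon.

Only the kind of energy changes; level and medium stay B3LYP-D3(BJ)/def2-SVP and the gas phase; the structures of reactants and products were optimised once, at B3LYP-D3(BJ)/def2-SVP, and their harmonic frequencies come from that level too; for both members the reaction energy is taken between the reactant and the product, each at its lowest located minimum, right-hand side less left-hand side; which member has the lower, that is the more negative, reaction energy is said only for differences above 1.0 kcal/mol; free energy is meant at 298.15 K, with each molecule as an ideal gas at 1 atm.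

The reaction energies in electronic energy are -4.7 kcal/mol (the 3-nitrophenyl member) and -6.1 kcal/mol (the (trimethylsilyl)methyl member); the difference comes to 1.4 kcal/mol, and the lower value belongs to the (trimethylsilyl)methyl member.

In free energy the 3-nitrophenyl member shows a reaction energy of -3.7 kcal/mol, the (trimethylsilyl)methyl member one of -4.3 kcal/mol: too close to call, the difference being 0.6 kcal/mol.

Run the (trimethylsilyl)methyl member's reaction forwards and the 3-nitrophenyl member's backwards, on paper: the energy of that exchange is the (trimethylsilyl)methyl member's reaction energy less the 3-nitrophenyl member's.

As the kind of energy changes, the 3-nitrophenyl member's reaction energy shifts by +1.0 kcal/mol, the (trimethylsilyl)methyl member's by +1.8 kcal/mol; the difference was -1.4 kcal/mol and becomes -0.6 kcal/mol: a change of 0.8 kcal/mol.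

The count for this class covers 169 pairs built from 148 reactions: signs aside, the median is 1.5 kcal/mol for a reaction energy's shift and 0.6 kcal/mol for a difference's change, and 1.1 kcal/mol bounds the change in eight pairs out of ten; for the 108 pairs that can be ranked in electronic energy, the ranking in free energy is the same in 98, reversed in none and too close to call in 10; this pair is one of the pairs counted for the class.

On a further pair from this class, take the difference in free energy to be its value in electronic energy: within 1.1 kcal/mol of that value eight times out of ten; of the 108 ranked pairs the ranking survives in 98; single reaction energies are shifted at least twice as much, 1.5 kcal/mol against 0.6 kcal/mol in the median; the counts compare one setting with the other and give no verdict on the harmonic treatment.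

For this pair the rule is off by 0.8 kcal/mol, a miss within the 1.1 kcal/mol that covers eight pairs in ten; the ranking that can be given in electronic energy, with the (trimethylsilyl)methyl member lower, is too close to call in free energy.

How often such an estimate holds was counted on some computed cases of the class; for further cases it may hold less often.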